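`CC/[N:7]=[CH:9]/[CH:6]=[CH:3]\[O:2][C:1](C)=O`

Two groups stand at the reacting atoms as drawn: an acetyl group on oxygen O2, with C1 as its carbonyl carbon, and an ethyl group on nitrogen N7. O2 and N7 are the two ends of a chain running through C3, C6 and C9. The reaction as drawn is `CC/[N:7]=[CH:9]/[CH:6]=[CH:3]\[O:2][C:1](C)=O>>CC[N:7](/[CH:9]=[CH:6]\[CH:3]=[O:2])[C:1](C)=O`. The step drawn here, read from left to right, is a 1,5-shift of an acyl group from oxygen to nitrogen. The left-hand molecule, `CC/[N:7]=[CH:9]/[CH:6]=[CH:3]\[O:2][C:1](C)=O`, is an open-chain enol acetate and an imine in one: O2 is the ester oxygen on the vinyl carbon C3, and N7 is the imine nitrogen, double-bonded to C9. Across the C6-C3 double bond, O2 and C9 are drawn cis. The right-hand molecule, `CC[N:7](/[CH:9]=[CH:6]\[CH:3]=[O:2])[C:1](C)=O`, is an amide and an aldehyde in one: N7 is the amide nitrogen, and O2 is the aldehyde oxygen on C3. Across the C9-C6 double bond, N7 and C3 are drawn cis. The two molecules are isomers, and neither carries a formal charge. New on the product side is the N7-C1 bond; gone is the O2-C1 bond. C3-O2 rises to a double bond, and C9-C6 rises to a double bond. N7-C9 drops to a single bond, and C6-C3 drops to a single bond. The two reaction energies told here are taken between the reactant and the product, each at its lowest located minimum, as the product side's energy less the reactant side's; energies, geometries and harmonic frequencies alike come from B3LYP-D3(BJ)/def2-SVP, gas phase; the class is one in which one molecule becomes another; 298.15 K, every species an ideal gas at 1 atm. This step has an electronic reaction energy of -7.8 kcal/mol; in free energy it stands at -5.5 kcal/mol: a correction of +2.3 kcal/mol. +1.5 kcal/mol is the entropy term by itself: with the count of molecules unchanged, translation carries over and rotation nearly so; beside the entropy term stands +0.8 kcal/mol of zero-point energy and thermal enthalpy. Over 14,077 computed steps of every class in which one molecule becomes another (up to 26 non-hydrogen atoms), the correction has a median of 0.0 kcal/mol, and four in five lie between -1.7 kcal/mol and +2.8 kcal/mol; for a step whose class is not counted, that gives: the electronic reaction energy as it stands, margin 2.8 kcal/mol. Within the class, over 156 counted steps, the correction has its median at +1.4 kcal/mol; +0.5 kcal/mol to +2.4 kcal/mol holds four of five; the step told here stands inside that range. The class's rule gives a further step's reaction energy in free energy as its electronic reaction energy plus 1.4 kcal/mol, give or take 1.0 kcal/mol, that range's farthest reach from its median; both margins are on the correction between the two kinds of energy, neither on the level's own error. On this step the coarser rule adds nothing: -7.8 kcal/mol against -5.5 kcal/mol computed, 2.3 kcal/mol apart, inside the coarser rule's margin of 2.8 kcal/mol. The class's rule yields -7.8 kcal/mol plus 1.4 kcal/mol, that is -6.4 kcal/mol, and leaves 0.9 kcal/mol to the computed -5.5 kcal/mol: inside the class's margin of 1.0 kcal/mol; here the class's rule comes nearer.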